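In `[CH:2](COc1c(/N=C/c2coc3c(c2=O)cc(cc3)Br)ccc(F)[c:3]1)=[CH2:4]>>c1(c(c2cc(Br)ccc2oc1)=O)/C=N/c1c2OC[CH:2][CH2:4][c:3]2c(F)cc1`, the radical carbon C3 sits on the benzene ring between the carbon that bears fluorine and the carbon that bears the ether oxygen. That oxygen carries a methylene group, and this methylene is joined to C2. C2 is double-bonded to C4, the terminal methylene of the allyl group. The ring carbon next to the one bearing the ether oxygen holds the imine nitrogen, and the imine carbon is joined to the bromine-bearing ring system with its ketone. In kind, the step is a closure of a six-membered ring by an aryl radical on an allyl group. One new bond forms, C4-C3. C4-C2 falls to a single bond, and the product is drawn with the radical on C2. The drawing shows no bond that breaks. How close have C3 and C4 come at the transition state? How much has C4-C2 stretched there? What does the closure cost, and where does the step finish? The calculation shows a C4-C3 length of 2.34 Å in the transition state, with C4-C2 of length 1.34 Å in the transition structure. Beside these stand C4-C2 at 1.32 Å at the reactant end of the path and C4-C2 at 1.48 Å at the end of the path. The new bond itself comes to C4-C3 at 1.51 Å at the path's product end. For what comes next, values are gas-phase free energy (Grimme's treatment of low modes, 298 K, 1 atm), measured from the minimum at the start of the path. The structures and energies come from OrbMol v2, which is a neural network potential. The ring closure has a barrier of 6.1 kcal/mol. For the step as a whole, the computation shows a -40.0 kcal/mol reaction energy, between the two end minima. The barrier is that of a single initial conformer. The potential mimics ωB97M-V in def2-TZVPD.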